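`[Rh+2:2]<-1<-2<-3<-4([O:1]C(C)=[O:5])(<-[n:3]5c(-c6occ[cH:4]6)cc(-c6ccco6)cc5)<-[cH]5[cH]1[cH-]4[cH]2[cH]53`

On both sides of the step the cyclopentadienyl ring stays on Rh2, the pyridine nitrogen N3 stays on Rh2, and the acetate unit keeps O1 on the metal. The furan ring opposite N3 on the pyridine takes no part, and the methyl group of the acetate takes none either. The second furan ring sits on the pyridine carbon next to N3, and C4 is the furan carbon next to the point of attachment, with H4 on it. The step is drawn here: `[Rh+2:2]<-1<-2<-3<-4([O:1]C(C)=[O:5])(<-[n:3]5c(-c6occ[cH:4]6)cc(-c6ccco6)cc5)<-[cH]5[cH]1[cH-]4[cH]2[cH]53>>[Rh+2:2]<-1<-2<-3<-45(<-[O:1]=C(C)[OH:5])(<-[cH]6[cH]1[cH]4[cH]3[cH-]62)<-[n:3]1ccc(-c2ccco2)cc1-c1occ[c:4]15`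

What happens here is a carbon-hydrogen cleavage at rhodium in which a bound carboxylate takes the hydrogen. As drawn, Rh2-C4 and H4-O5 form, and C4-H4 breaks. Both energies and geometries rest on a neural network potential named OrbMol v2. At the start Rh2 holds cyclopentadienyl and acetate. At the start C4 touches Rh2, though the drawing shows no bond. At the end the acetate unit has become acetic acid, held on Rh2 through O1, and a chelate ring runs from Rh2 through N3 to C4.

The forecaster had a note on the starting form, the drawing and the kind of step, and no number. It took the start to be far along the path already: with N3 on the metal, the acetate held by a single oxygen and C4 with its hydrogen leaning side-on onto Rh2, the costly opening of the acetate arm and displacement of a ligand lay behind, and only the proton shift remained. With the free oxygen O5 near H4 and the cationic rhodium centre strongly polarising the C4-H4 bond, it looked for a low saddle point, early to middle along the path, and it judged that the bare cyclopentadienyl ring, donating less than a permethylated one, kept the metal electrophilic. The electron-rich furan favoured attack by the metal at C4, yet this was the beta position of the ring, less acidic than the alpha position, and closing the chelate onto the furan added some angle strain, which argued for a small barrier rather than almost none. For the product it counted a strong Rh2-C4 bond, a strong H4-O5 bond and the acid staying attached through O1, and it judged the step moderately downhill. At the transition state it pictured Rh2-C4 almost formed, only slightly longer than the final bond, and C4-H4 clearly stretched, with the proton roughly midway but still nearer carbon.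

The calculation gave the following path. Rh2-C4 goes from 2.47 Å at the start to 2.18 Å in the transition structure and to 2.02 Å at the end. The guess of 2.17 Å for Rh2-C4 at the transition state was 0.01 Å too short. C4-H4 is 1.08 Å at the start and 1.29 Å at the transition state. For C4-H4 at the transition state the forecast was 1.33 Å, 0.04 Å too long. H4-O5 is 1.35 Å at the saddle point and 0.98 Å at the end. The angle C4-H4-O5 measures 171° at the saddle. The other contacts of the metal come next. Rh2-N3 is 2.09 Å at the start, 2.10 Å in the transition structure and 2.11 Å at the end. At the saddle point Rh2-O1 measures 2.06 Å; it is 2.03 Å at the start and 2.14 Å at the end. The angle N3-Rh2-C4 is 79° at the saddle point and 79° at the end, and the angle O1-Rh2-C4 is 98° in the transition state.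

The energies come last. OrbMol v2 aims to copy ωB97M-V/def2-TZVPD, and a small network trained at that level on like steps corrected the electronic energies. The complex is a singly charged cation, computed without a counterion. Energies are gas-phase electronic energy, measured from the first minimum. This step has an 8.2 kcal/mol barrier. One initial conformer lies behind the barrier. The barrier starts from the form with a free carboxylate arm, not from the chelate. The step ends 9.6 kcal/mol below its start, which leaves 17.8 kcal/mol for the reverse step. Electronic energies contain no zero-point energy, and a hydrogen moves in this step. On the barrier the forecaster offered 7.0 kcal/mol, which is 1.2 kcal/mol too low. For the end minus the start the guess stood at -6.0 kcal/mol, 3.6 kcal/mol too high. Only this step of the cycle was computed.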